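Start with what is on the page: `C/[N+:3]([O-:7])=[CH:1]/C1CC1.O=C1OC[CH:5]=[CH:4]1>>C[N:3]1[O:7][C@@H:5]2COC(=O)[C@@H:4]2[C@H:1]1C1CC1`. On the left, C1 carries a hydrogen and a cyclopropyl ring and is double-bonded to N3. N3 carries a methyl group and O7, with a formal plus charge on N3 and a formal minus charge on O7. The partner is a five-membered lactone. C4 is bonded to the carbonyl carbon, and C5 is bonded to the ring methylene that leads to the ring oxygen.

The step drawn here, read from left to right, is a 1,3-dipolar cycloaddition of a nitrone to an alkene.

Reading the two sides against each other, C1-C4 is a new bond and O7-C5 is a new bond. C1-N3 drops to a single bond, and C4-C5 drops to a single bond. C1, N3, O7, C5 and C4 make up a five-membered ring in the product, which shares the C4-C5 edge with the lactone, and the cyclopropyl ring remains on C1.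

Anyone who picks a barrier out of a paper has plain questions here. How high is the barrier? How far does that number move from one level to another? What becomes of the reaction energy?

The saddle point and the minima on both sides were optimised at B3LYP-D3(BJ)/def2-SVP, and each other level here is a single point on those structures. The saddle point is endo, with the ring that holds C4 and C5 pointing to the side of N3.

The setting, unless another is named: electronic energy, B3LYP-D3(BJ)/def2-SVP, the gas phase, with a barrier measured from the separated molecules. For the climb, the calculation arrives at a barrier that comes to 3.9 kcal/mol above the separated molecules, in electronic energy at B3LYP-D3(BJ)/def2-SVP in the gas phase. The step as a whole carries a -29.2 kcal/mol reaction energy between the separate, relaxed molecules of the two sides, in electronic energy at B3LYP-D3(BJ)/def2-SVP in the gas phase.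

The next single point brings a barrier that comes to 10.2 kcal/mol above the separated molecules, in electronic energy at M06-2X/def2-TZVP//B3LYP-D3(BJ)/def2-SVP in the gas phase. In electronic energy in the gas phase, the change from B3LYP-D3(BJ)/def2-SVP to M06-2X/def2-TZVP//B3LYP-D3(BJ)/def2-SVP raises the barrier, counted from the separated molecules, by 6.3 kcal/mol. The two ends of the step then stand at a -29.8 kcal/mol reaction energy between the separate, relaxed molecules of the two sides, in electronic energy at M06-2X/def2-TZVP//B3LYP-D3(BJ)/def2-SVP in the gas phase.

The remaining single point brings a barrier that comes to 11.8 kcal/mol above the separated molecules, in electronic energy at ωB97X-D/def2-TZVP//B3LYP-D3(BJ)/def2-SVP in the gas phase. In electronic energy in the gas phase, the change from B3LYP-D3(BJ)/def2-SVP to ωB97X-D/def2-TZVP//B3LYP-D3(BJ)/def2-SVP raises the barrier, counted from the separated molecules, by 7.9 kcal/mol. For the two ends of the step, this last calculation has a -27.8 kcal/mol reaction energy between the separate, relaxed molecules of the two sides, in electronic energy at ωB97X-D/def2-TZVP//B3LYP-D3(BJ)/def2-SVP in the gas phase.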